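I begin with the forecaster's first thought on seeing the structures. Here they are: `COC(=O)C[C:5]#[N+:6][S-:3].CS[C:7](C)=[CH2:1]>>COC(=O)C[C:5]1=[N:6][S:3][CH2:1][C@:7]1(C)SC`.

The step drawn here, read from left to right, is a 1,3-dipolar cycloaddition of a nitrile sulfide to an alkene.

Partner A is `COC(=O)C[C:5]#[N+:6][S-:3]`, which bears S3, C5 and N6, and partner B is `[CH2:1]=[C:7](C)SC`, which bears C1 and C7.

I read the drawing before anything else. C5 carries a methylene that bears the ester group. N6 stands between C5 and S3, and S3 is the terminal atom. C7 carries a methyl group and a methylthio group. C1 is the bare methylene end. Two bonds form, C5-C7 and S3-C1. C7-C1 drops to a single bond, and C5-N6 drops to a double bond. The product holds a five-membered ring.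

Now the forecast. The forecaster reasoned that this dipole is reactive, so the barrier should be low. It argued that the loaded carbon C7 would push the barrier up somewhat. The forecaster judged its figure for the barrier from those two pulls. It reasoned that the methylthio group would make C1 the nucleophilic end of the alkene. It mistook S3 for the electrophilic end of the dipole, which in a nitrile sulfide is the carbon. The forecaster expected a shorter contact for S3-C1 and expected a more stretched one for C5-C7. It reasoned that forming bonds to sulfur are long by nature. The forecaster pictured both bonds as only partly formed, and it concluded that the transition state would be central.

I turn to the calculation and take the geometry first. I start with the carbon-carbon contact. The optimised saddle point has a C5-C7 distance of 2.27 Å at the transition state.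

The forecast of 2.50 Å for C5-C7 is 0.23 Å longer than the calculated value.

Now the contact at the sulfur end. Next comes an S3-C1 distance of 2.67 Å.

The forecast of 2.45 Å for S3-C1 is 0.22 Å shorter than the calculated value.

For the finished ring I note a C5-C7 distance of 1.53 Å at the product end of the path and an S3-C1 distance of 1.84 Å.

Energies come next. Energies are given in electronic energy at ωB97X-D/def2-TZVP//B3LYP-D3(BJ)/def2-SVP in the gas phase, unless something else is named, and a barrier is counted from the separated molecules. I fix the overall balance of the step first. The calculation arrives at a reaction energy in electronic energy between the separate, relaxed molecules of the two sides at ωB97X-D/def2-TZVP//B3LYP-D3(BJ)/def2-SVP in the gas phase that comes to -47.8 kcal/mol.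

What does the climb cost each partner? The 16.8 kcal/mol of electronic energy to distort partner A, the 10.1 kcal/mol of electronic energy to distort partner B and the electronic interaction energy of -21.6 kcal/mol between them add up to the barrier of 5.3 kcal/mol in electronic energy above the separated molecules at B3LYP-D3(BJ)/def2-SVP in the gas phase. The electronic distortion energy of partner A at B3LYP-D3(BJ)/def2-SVP in the gas phase, 16.8 kcal/mol, is larger than that of partner B, 10.1 kcal/mol.

I still need the height that the forecast spoke to. The computed value is a barrier of 14.3 kcal/mol in electronic energy above the separated molecules at ωB97X-D/def2-TZVP//B3LYP-D3(BJ)/def2-SVP in the gas phase.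

The blind forecast of 14.0 kcal/mol for the barrier in electronic energy above the separated molecules at ωB97X-D/def2-TZVP//B3LYP-D3(BJ)/def2-SVP in the gas phase lies 0.3 kcal/mol under the calculated value and counts as a hit.

One question remains. How far have the bonds come at the saddle point? By bond order is meant the Wiberg bond order in the IAO basis, by charge the IAO charge, at B3LYP-D3(BJ)/def2-SVP. I read a bond order of 0.28 for C5-C7 at the transition state and a bond order of 0.30 for S3-C1. Beside them stand a bond order of 2.17 for C5-N6 and a bond order of 1.58 for C7-C1.

I put the new bonds on a common scale. C5-C7 has made 29% of its change in bond order, and S3-C1 has made 30% of its change in bond order. At the transition state, S3-C1 and C5-C7 are about equally far along, with a synchronicity of 0.97 at the transition state. Along the path the bonds change in one stage. On average the two forming bonds stand at 30% of their change in bond order at the transition state.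

As to the look of the saddle point, the blind forecast that the transition state would be central does not hold: this is an early transition state.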